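In `C[C:8](C)=[S+:9][O-:3].C[C:7]#[C:2]Br>>C[C:8]1(C)[S:9][O:3][C:2](Br)=[C:7]1C`, the bonds to be made are C8-C7 and O3-C2, and no pair of atoms loses its connection. The step drawn here, read from left to right, is a 1,3-dipolar cycloaddition of a sulfine (a thiocarbonyl oxide) to an alkyne. On the left stands the sulfine `C[C:8](C)=[S+:9][O-:3]`, whose carbon C8 carries two methyl groups and is double-bonded to S9; S9 bears a formal positive charge and O3 a formal negative charge. Its partner is `C[C:7]#[C:2]Br`, in which bromine stands on C2, the alkyne carbon that receives O3, and a methyl group on C7, the alkyne carbon that receives C8. C8-S9 drops to a single bond. C7-C2, a triple bond on the left, is a double bond on the right. The product `C[C:7]1=[C:2](Br)[O:3][S:9][C:8]1(C)C` is a neutral five-membered ring of C8, S9, O3, C2 and C7, and the formal charges on S9 and O3 are gone. In this ring, C2 and C7 are the two alkene carbons and C8 is a saturated carbon. In this class two molecules become one; the two reaction energies told here are taken between the separate, relaxed molecules of the two sides, as the product side's energy less the reactant side's; everything here is at B3LYP-D3(BJ)/def2-SVP in the gas phase, the geometries and harmonic frequencies too; each species counts as an ideal gas at 1 atm, 298.15 K. This step's reaction energy: -60.1 kcal/mol in electronic energy, -43.8 kcal/mol in free energy; the correction is +16.3 kcal/mol. +13.6 kcal/mol is the entropy term by itself: two freely moving molecules have become one, which trades translation and rotation for vibration; the remaining +2.7 kcal/mol of the correction comes from zero-point energy and thermal enthalpy. For the 22,021 computed steps of whatever class in which two molecules become one, the largest with 28 non-hydrogen atoms, +18.1 kcal/mol is the median correction, and from +16.1 kcal/mol to +19.7 kcal/mol lie four in five; a step of an unknown class can go by this: add 18.1 kcal/mol to its electronic reaction energy, give or take 2.0 kcal/mol. That margin comes from the classes counted, most of them cycloadditions, and does not hold for every class: many steps that join two molecules add only about 15 kcal/mol. In this one class 679 steps are counted: median correction +17.8 kcal/mol, four fifths of them between +16.3 kcal/mol and +19.2 kcal/mol; this step lies at the lower end of that range. On a further step of the class the estimate of the reaction energy in free energy is its electronic reaction energy plus 17.8 kcal/mol, give or take 1.5 kcal/mol, as far as that range reaches from the median; the two margins come from how far the corrections scatter; the error of the level itself is in neither. Worked on this step, the rule by the count of molecules gives -42.0 kcal/mol; computed: -43.8 kcal/mol; 1.8 kcal/mol apart, inside the count's margin of 2.0 kcal/mol. By the class's rule the estimate is -60.1 kcal/mol plus 17.8 kcal/mol, or -42.3 kcal/mol: a gap of 1.5 kcal/mol to the computed -43.8 kcal/mol, inside that rule's margin of 1.5 kcal/mol; the nearer estimate is the class's. Oxidised sulfur needs a larger basis than def2-SVP. With the geometries unchanged, a better level, ωB97M-V/def2-TZVP, gives this step an electronic reaction energy of -50.3 kcal/mol.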